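In the reaction `C[Si:3](C)(C)[C@@H:9]1[CH:2]=[CH:8][CH:7]=[C:6]1c1ccoc1>>C[Si:3](C)(C)[C@H:2]1[CH:9]=[C:6](c2ccoc2)[CH:7]=[CH:8]1`, the bond to be made is Si3-C2 and the bond to be broken is Si3-C9. Both belong to one silicon atom, Si3, which also carries three methyl groups; those three bonds stand unchanged on both sides of the arrow. The ring is a cyclopentadiene of five carbons: C9, C2, C8, C7 and C6. In the reactant C9 is the one saturated ring carbon. It bears Si3 and a hydrogen, and its ring neighbours are C2 and C6. The two ring double bonds are C2-C8 and C7-C6, and the single bond C8-C7 joins them. C6 also bears the furan ring, attached through a furan carbon. C2 is a direct neighbour of C9, so the silyl group passes from one ring carbon to the next. Its departure leaves C9 short of a bond and its arrival gives C2 one bond too many, so the ring has to be redrawn. Three curly arrows turn the one drawing into the other: the electron pair of Si3-C9 goes into C9-C6, the double-bond pair of C7-C6 goes into C8-C7, and the double-bond pair of C2-C8 goes into Si3-C2. C9-C6 rises to a double bond and C8-C7 rises to a double bond, while C2-C8 drops to a single bond and C7-C6 drops to a single bond. C2 is now the saturated ring carbon, bearing Si3 and a hydrogen, and C9 keeps its hydrogen as a doubly bonded carbon. The product is again a cyclopentadiene, with its double bonds at C9-C6 and C8-C7. The furan ring stays on C6, and C6 and the silicon-bearing carbon, adjacent in the reactant, are separated by C9 in the product. The furan ring itself appears nowhere among the bonds that change. What barrier separates the two structures?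

Each number in a solvent rests on single points at the gas-phase geometries, in electronic energy at B3LYP-D3(BJ)/def2-SVP, and is set against the gas phase; the barrier is counted from the minimum at the reactant end of the path; up to 0.5 kcal/mol counts as about the same. The calculation finds a barrier of 15.2 kcal/mol in the gas phase for the passage of Si3 from C9 to C2. With the conductor-like model, acetonitrile lowers the barrier by 0.7 kcal/mol; toluene lowers it by 0.3 kcal/mol: the second counts as about the same as in the gas phase. With SMD, acetonitrile lowers the barrier by 0.8 kcal/mol; toluene lowers it by 0.2 kcal/mol: the second counts as about the same as in the gas phase. The conductor-like model and SMD lie within 0.5 kcal/mol of each other in the barrier, for each solvent. Charges are IAO charges. The labelled atoms are, as drawn, Si3 and the ring carbons C9, C2, C8, C7 and C6, and the bonds that change at them are Si3-C2, which forms, Si3-C9, which breaks, C9-C6 and C8-C7, which rise to double bonds, and C2-C8 and C7-C6, which drop to single bonds. At the transition state the labelled atoms bear about as much charge, signs aside, as at the reactant end of the path. In every 100 steps computed alike whose labelled atoms bear about as much charge, signs aside, at the transition state, acetonitrile in the conductor-like model lowers the barrier in 46, raises it in 18 and leaves it about the same in 36: this step belongs to the 46 with the lower barrier; in SMD acetonitrile lowers this step's barrier.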